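`N[CH2:1][NH:3][CH:5]=O`

Look at the ring in which everything happens: four atoms, C1, H1, C5 and N3. In the reactant `N[CH2:1][NH:3][CH:5]=O` you can trace three of its sides as drawn. H1 is bonded to C1, C1 is bonded to N3, and N3 is bonded to the formyl carbon C5. The fourth side, from C5 to H1, is open.

Now set the products beside it: `[H]/[N:3]=[CH:1]\N` and `O=[CH2:5]`. What has to change? C5-H1 forms. C1-H1 breaks, and N3-C5 breaks. C1-N3 rises to a double bond. So a hydrogen is handed from C1 to C5 across N3, and the molecule comes apart into two.

What sits around the ring? C1 carries an amino group and one further hydrogen. N3 carries a hydrogen, which it keeps. C5 carries its carbonyl oxygen and a hydrogen of its own.

That leaves you with questions. Where does H1 stand between its two carbons at the saddle point? How much of the bond from N3 to C5 remains there? And what does a ring of four atoms cost in energy?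

The saddle point and the energies are the RGD1 data set's: electronic energies at B3LYP-D3/TZVP in the gas phase, each side as the set optimised it, each molecule on its own. The set assigned the saddle point to this reaction with a trained classifier and reports no path followed from it at a DFT level. Bond orders (Wiberg, IAO basis) and IAO charges are ours, at B3LYP-D3(BJ)/def2-SVP on the set's geometries.

Take the hydrogen to begin with. In the optimised saddle point C1-H1 at the transition state, 1.64 Å, is longer than C5-H1, 1.30 Å. The bond orders belonging to these two contacts are a C5-H1 bond order of 0.57 at the transition state and a C1-H1 bond order of 0.27.

And the bond between nitrogen and the formyl carbon? The same structure has N3-C5 at 1.55 Å, with an N3-C5 bond order of 0.82. Put as shares of the change, C1-H1 has made 71% of its change in bond order, while N3-C5 has made 34% of its change in bond order. You can read the relation directly: C1-H1 is further along than N3-C5 at the transition state.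

Does the fourth side of the ring show its new double bond? The calculation finds a C1-N3 bond order of 1.08 at the transition state.

Which side does the saddle point look like, then? Averaged over the ring, the three forming and breaking bonds have made 55% of their change in bond order on average, and the transition state is central.

Now the energies. How high is the climb? The computed answer is a 70.9 kcal/mol barrier above the reactant. How do the two sides compare? Comparing them yields a reaction energy that comes to 31.3 kcal/mol. For the way back, in which the two products join again, there is a reverse barrier of 39.7 kcal/mol above the separate products.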